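`CCC(=O)C[C:9](=[O:7])[CH2:1][SiH3:4]`

A: Start with what is drawn. C1 is a methylene carbon that carries the silyl group Si4 and is bonded to the carbonyl carbon C9. C9 holds O7 as its carbonyl oxygen, and its other neighbour is a second methylene, which leads on to a further ketone with an ethyl group.

B: Show me the step as drawn.

A: `CCC(=O)C[C:9](=[O:7])[CH2:1][SiH3:4]>>CCC(=O)C[C:9]([O:7][SiH3:4])=[CH2:1]`

B: Which bonds must change?

A: Si4-O7 forms and Si4-C1 breaks. In the drawing C9-O7 drops to a single bond and C1-C9 rises to a double bond, so O7 ends up carrying the silyl group. The ethyl group, the further ketone and the methylene next to C9 stay as drawn.

A: The step drawn here, read from left to right, is a 1,3-shift of a silyl group from carbon to oxygen.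

B: What would one expect from the structures alone?

A: The forecaster pictured a cyclic arrangement of Si4, C1, C9 and O7. It reasoned that silicon would readily take on an extra partner. It expected Si4-O7 to change before Si4-C1.

B: And the height of the climb?

A: The forecaster judged the height from that cyclic arrangement and from the strength of the silicon-carbon bond.

B: One stage or several?

A: The forecaster expected both bond changes to pass through one saddle with no intermediate between them. It reasoned that the favourable driving force would pull the transition state toward the middle of the path.

B: Then let us walk the path.

A: Unless something else is named, an energy here is an electronic energy at B3LYP-D3(BJ)/def2-SVP in the gas phase, and a barrier is counted from the minimum at the reactant end of the path. Also, by bond order is meant the Wiberg bond order in the IAO basis.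

B: Where does the transition state lie?

A: The transition state comes at 61% of the stretch of the path in which the bonds change. Look at Si4 with its neighbours O7 and C1 there: at 61% of the stretch of the path in which the bonds change the electronic energy at B3LYP-D3(BJ)/def2-SVP in the gas phase is 33.5 kcal/mol above the minimum at the reactant end of the path, with Si4-O7 at 1.94 Å (bond order 0.44), Si4-C1 at 2.26 Å (0.41). The blind forecast that the transition state would be central holds: judged by how far the bond changes have come at the transition state, 55% on average (under 40% early, over 60% late), the transition state is central; the per cent of the stretch says where it lies on the way, which is another measure.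

B: How high is that saddle?

A: The climb comes out as a 29.3 kcal/mol barrier in electronic energy above the minimum at the reactant end of the path at ωB97M-V/def2-TZVP//B3LYP-D3(BJ)/def2-SVP in the gas phase, beside a 33.5 kcal/mol barrier in electronic energy above the minimum at the reactant end of the path at B3LYP-D3(BJ)/def2-SVP in the gas phase. The blind forecast of 30.0 kcal/mol for the barrier in electronic energy above the minimum at the reactant end of the path at B3LYP-D3(BJ)/def2-SVP in the gas phase came out 3.5 kcal/mol too low.

B: Do Si4-O7 and Si4-C1 change together or one after the other?

A: Si4-O7 is half changed at 58% of the stretch of the path in which the bonds change, and Si4-C1 is half changed at 59% of that stretch. On the sequence of these two bonds, the blind forecast that Si4-O7 would change before Si4-C1 along the path stays open: the calculation does not settle it.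

B: What of the shape of the path?

A: The forecast that the path would run in one stage holds: the path runs in one stage.

B: Follow Si4 onward, with O7 and C1 in view.

A: The atoms to watch stay Si4, O7 and C1: at 97% of the stretch of the path in which the bonds change the electronic energy at B3LYP-D3(BJ)/def2-SVP in the gas phase is 12.1 kcal/mol above the minimum at the reactant end of the path, with Si4-O7 at 1.75 Å (bond order 0.73), Si4-C1 at 2.65 Å (0.05). At 97% of that stretch the path is not yet at its end: the energy there lies 16.4 kcal/mol above the minimum at the product end of the path. The calculation gives a -4.3 kcal/mol reaction energy in electronic energy between the minima at the two ends of the path at B3LYP-D3(BJ)/def2-SVP in the gas phase.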